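Good morning, everyone. Begin at the reactant end of the path, with the structures on the board, and read the whole step with me: `CC(C)[Se:8]C.C1CC1[C:9](=[O:4])[O:5][OH:2]>>CC(C)[Se@:8](C)=[O:2].C1CC1[C:9]([OH:4])=[O:5]`. The step drawn here, read from left to right, is an oxidation of a selenide to the selenoxide by a peracid.

Now take the two molecules in turn. The selenide `C[Se:8]C(C)C` has a selenium atom, Se8, with two carbon groups on it, a methyl group and an isopropyl group. The peracid `[O:4]=[C:9]([O:5][OH:2])C1CC1` carries a three-membered carbon ring. On that ring stands C9, which holds a double bond to O4 and a single bond to O5. You then follow the chain from O5 to O2, and O2 bears H2.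

Now compare the two sides of the arrow. On the right, O2 is bound to Se8 and the former H2 is bound to O4. So Se8-O2 and H2-O4 must form, and O2-O5 and O2-H2 must break: two bonds form and two break. C9-O4 drops to a single bond and O5-C9 rises to a double bond. The right side shows you the selenoxide `CC(C)[Se@](C)=O` beside the carboxylic acid `O=C(O)C1CC1`.

You have your bonds to follow, and now you need a common footing for the numbers. For what comes next, unless the sentence names something else, read every energy as electronic energy at B3LYP-D3(BJ)/def2-SVP in the gas phase and every barrier as measured from the complex of the two partners, and bond orders are Wiberg bond orders in the IAO basis and charges are IAO charges.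

Take Se8-O2 and O2-O5 as the bonds to watch, and keep an eye on H2 as well. In the calculation, the point at 24% of the stretch of the path in which the bonds change has an electronic energy at B3LYP-D3(BJ)/def2-SVP in the gas phase of 9.8 kcal/mol above the complex of the two partners, with 2.42 Å for Se8-O2 (bond order 0.31), 1.77 Å for H2-O4 (0.10), 0.99 Å for O2-H2 (0.76), 1.70 Å for O2-O5 (0.65).

Where does the transition state lie? The transition state comes at 28% of the stretch of the path in which the bonds change. How high is it? The calculation gives a 10.0 kcal/mol barrier at B3LYP-D3(BJ)/def2-SVP in the gas phase, in electronic energy, above the complex of the two partners. Right beside it stands a 17.1 kcal/mol barrier at ωB97M-V/def2-TZVP//B3LYP-D3(BJ)/def2-SVP in the gas phase, in electronic energy, above the complex of the two partners. How far have the bond changes come there? Judged by how far the bond changes have come at the transition state, 20% on average (under 40% early, over 60% late), the transition state is early; the per cent of the stretch says where it lies on the way, which is another measure.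

And do the bonds change together or one after the other? Along the path Se8-O2 changes before O2-H2, and along the path O2-O5 changes before H2-O4. What about the two bonds to H2, do they move as a pair? Along the path H2-O4 and O2-H2 change together. The path has a single stage.

Now look at O2-H2 and H2-O4 once more, and at Se8-O2 and O2-O5 with them. The point at 100% of the stretch of the path in which the bonds change has an electronic energy at B3LYP-D3(BJ)/def2-SVP in the gas phase of 14.9 kcal/mol below the complex of the two partners, with 1.75 Å for Se8-O2 (bond order 1.05), 1.12 Å for H2-O4 (0.58), 1.44 Å for O2-H2 (0.27), 2.40 Å for O2-O5 (0.03).

From the point at 100% of that stretch the energy has 22.7 kcal/mol yet to fall to the minimum at the product end of the path. The calculation assigns the step a -37.6 kcal/mol reaction energy at B3LYP-D3(BJ)/def2-SVP in the gas phase, in electronic energy, between the minima at the two ends of the path.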